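`O=[N+]([O-])c1ccc([C:9]#[N+:5][CH2-:7])cc1.FC(F)[C:4]#[CH:3]>>O=[N+]([O-])c1ccc([C:9]2=[N:5][CH2:7][C:4](C(F)F)=[CH:3]2)cc1`

`O=[N+]([O-])c1ccc([C:9]#[N+:5][CH2-:7])cc1.c1coc([C:4]#[CH:3])n1>>O=[N+]([O-])c1ccc([C:9]2=[N:5][CH2:7][C:4](c3ncco3)=[CH:3]2)cc1`

The two reactions shown share their class: either one, taken from left to right as drawn, is a 1,3-dipolar cycloaddition of a nitrile ylide to an alkyne.

One group separates the two reactions: the difluoromethyl member has a difluoromethyl group on C4, and the oxazol-2-yl member has an oxazol-2-yl group there, attached through the ring carbon that lies between the ring oxygen and the ring nitrogen. The left-hand side of each reaction holds two molecules. One is the same nitrile ylide in both members: a para-nitrophenyl group stands on C9, C9 is triple-bonded to N5, and N5 is joined to the methylene carbon C7, with a formal positive charge on N5 and a formal negative charge on C7. The other is a terminal alkyne, in which C3 carries a hydrogen and C4 carries the varied group. The right-hand side holds one molecule, with a ring of five atoms running C9, N5, C7, C4, C3. It has two bonds that the left-hand side lacks, C9-C3 and C7-C4. No connection between two atoms is gone. The alkyne's triple bond C3-C4 is a double bond in the ring, the ylide's carbon-nitrogen triple bond is a double bond there as well, and the formal charges on N5 and C7 are absent. The varied group stands directly on an atom whose bonds change, on both sides: on the alkyne carbon C4 at the left, and at the right on the ring carbon C4, bonded to C7 and double-bonded to C3.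

One definition serves both members: right-hand side less left-hand side, taken between the separate, relaxed molecules of the two sides; the four numbers rest on the structures optimised at B3LYP-D3(BJ)/def2-SVP; lower means more negative or less positive, and a lower member is named only where the two differ by more than 1.0 kcal/mol; what is compared throughout is the electronic reaction energy in the gas phase.

The reaction energies at B3LYP-D3(BJ)/def2-SVP are -99.1 kcal/mol (the difluoromethyl member) and -100.7 kcal/mol (the oxazol-2-yl member); the oxazol-2-yl member's reaction energy is the lower of the two, by 1.6 kcal/mol.

Taken at B3LYP-D3(BJ)/def2-TZVP, the reaction energy is -92.8 kcal/mol in the difluoromethyl member's case and -94.5 kcal/mol in the oxazol-2-yl member's; the oxazol-2-yl member's reaction energy is the lower of the two, by 1.7 kcal/mol.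

Run the oxazol-2-yl member's reaction forwards and the difluoromethyl member's backwards, on paper: the energy of that exchange is the oxazol-2-yl member's reaction energy less the difluoromethyl member's.

The difluoromethyl member's reaction energy shifts by +6.3 kcal/mol between B3LYP-D3(BJ)/def2-SVP and B3LYP-D3(BJ)/def2-TZVP; the oxazol-2-yl member's shifts by +6.2 kcal/mol; the difference between the two changes by 0.1 kcal/mol, from -1.6 kcal/mol to -1.7 kcal/mol.

Within the class (330 counted pairs from 305 reactions), a reaction energy shifts by 5.7 kcal/mol in the median, a difference by 0.3 kcal/mol (sizes only); eight in ten differences change by 0.6 kcal/mol at most; ranking is possible at B3LYP-D3(BJ)/def2-SVP for 193 pairs: at B3LYP-D3(BJ)/def2-TZVP the ranking comes out the same in 174, opposite in none, too close to call in 19; this pair was itself counted for the class.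

On a further pair from this class, take the difference at B3LYP-D3(BJ)/def2-TZVP to be its value at B3LYP-D3(BJ)/def2-SVP: within 0.6 kcal/mol of that value eight times out of ten; the lower member stays the lower in 174 of 193 pairs that can be ranked; a difference changes by 0.3 kcal/mol in the median, a reaction energy on its own shifts by 5.7 kcal/mol: at least twice as much; the 0.6 kcal/mol reflects how the differences scatter, not how accurate either level is.

Held against that rule, this pair's difference changes by 0.1 kcal/mol, within the rule's 0.6 kcal/mol; the oxazol-2-yl member stays the lower member, at B3LYP-D3(BJ)/def2-SVP and at B3LYP-D3(BJ)/def2-TZVP.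

How often such an estimate holds was counted on some computed cases of the class; for further cases it may hold less often.

With the geometries unchanged, a better level, ωB97M-V/def2-TZVP, gives reaction energies of -102.4 kcal/mol for the difluoromethyl member and -103.9 kcal/mol for the oxazol-2-yl member.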